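Student: Which groups sit around the reacting atoms here, and which bonds change from one side to the other?

Tutor: Read the groups off the drawing, `C[S@:9]([CH2:1][C:3](c1cccnc1)=[CH2:8])=[O:6]>>C[S:9][O:6][CH2:8][C:3](c1cccnc1)=[CH2:1]`. On the left stands the allylic sulfoxide `[CH2:8]=[C:3]([CH2:1][S@@:9](C)=[O:6])c1cccnc1`. Its sulfur S9 carries a methyl group, the oxygen O6 and the methylene carbon C1, and it is drawn as a stereocentre. C1 is bonded to C3, which bears the pyridyl ring and the terminal methylene carbon C8. On the right stands the sulfenate ester `[CH2:1]=[C:3]([CH2:8][O:6][S:9]C)c1cccnc1`, in which S9 holds the methyl group and O6, and O6 is joined to C8. As drawn, from left to right, this step is a [2,3]-sigmatropic rearrangement of an allylic sulfoxide or selenoxide (the Mislow-Evans type).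

The new bond on the product side is C8-O6, and C1-S9 is lost. S9-O6 drops to a single bond, C3-C1 rises to a double bond, and C8-C3 drops to a single bond. C1 is now the terminal methylene carbon, and C8 is the methylene carbon that bears O6. In the product S9 has two neighbours and its stereo mark is gone. At the transition state the reacting atoms S9, O6, C8, C3 and C1 form a ring of five atoms.

Each reaction energy is taken between the reactant and the product, each at its lowest located minimum; the geometries come from B3LYP-D3(BJ)/def2-SVP and stay the same at both levels; all energies are electronic energies in the gas phase. This step's reaction energy is -9.6 kcal/mol at B3LYP-D3(BJ)/def2-SVP and 1.1 kcal/mol at ωB97M-V/def2-TZVP; the shift is +10.7 kcal/mol; so the reaction energy changes sign with the level. For this class (139 counted steps), the shift has its median at +8.8 kcal/mol; +2.1 kcal/mol to +10.7 kcal/mol holds eight of ten; this step, one of those counted, lies at the upper end of that span. With a further step of this class in hand, add 8.8 kcal/mol to the value at B3LYP-D3(BJ)/def2-SVP, and the result estimates its reaction energy at ωB97M-V/def2-TZVP, allowing 6.7 kcal/mol, as far as that span reaches from the median; the margin tells how well the one level can stand in for the other in this class, not how accurate either is. Applied to this step, the rule turns -9.6 kcal/mol into -0.8 kcal/mol (plus 8.8 kcal/mol), against 1.1 kcal/mol at ωB97M-V/def2-TZVP, 1.9 kcal/mol away, inside the margin.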